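The forecaster could see the drawn step and the bonds that change: `FC(F)(F)[C:9]([C@H:6](c1ccccc1)[CH2:5][CH:3]=[CH2:2])=[CH2:7]>>FC(F)(F)/[C:9](=[CH:6]/c1ccccc1)[CH2:7][CH2:2][CH:3]=[CH2:5]`. What it could see of the energies and lengths was nothing at all: every number of the calculation stayed hidden from it.

What do the structures themselves say? C5-C6 breaks and C2-C7 forms. C3-C5 rises to a double bond and C2-C3 drops to a single bond. On the other side, C6-C9 rises to a double bond and C9-C7 drops to a single bond. The phenyl group stands on C6 and the trifluoromethyl group stands on C9. The six reacting atoms form a ring at the transition state, and the shape of this ring is a boat.

As drawn, from left to right, this step is a Cope rearrangement.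

What shape of transition state would one expect from this? The forecaster reasoned that the phenyl group on C6 would stabilise partial radical character there. It expected C5-C6 to be rather long at the transition state and C2-C7 somewhat shorter. The forecaster judged that bond breaking and bond making would be roughly balanced. It concluded that the transition state would be central.

And what height would one expect? The forecaster reasoned that the boat would cost extra energy through eclipsing and, mistakenly, through poorer overlap of C3 and C9, which in fact face each other in a boat and interact repulsively. It expected the phenyl group to lower the barrier. It also expected the trifluoromethyl group to raise the barrier slightly at most.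

How long are the two bonds in the calculation? The reactant carries C5-C6 at 1.55 Å at the reactant end of the path. The calculation then has C5-C6 at 2.27 Å at the transition state. The forecast of 2.30 Å for C5-C6 was 0.03 Å too long, which counts as a hit.

The forming bond comes next. The computed structure shows C2-C7 at 2.26 Å. The forecast of 2.10 Å for C2-C7 was 0.16 Å too short. The product carries C2-C7 at 1.55 Å at the product end of the path. C2-C7 at the transition state, 2.26 Å, and C5-C6, 2.27 Å, are about the same.

Lengths are one measure, and bond orders are another. The charges are IAO charges and the bond orders are of Wiberg's kind, in the IAO basis, at B3LYP-D3(BJ)/def2-SVP. The two single bonds in play show a bond order of 0.36 for C2-C7 at the transition state and a bond order of 0.37 for C5-C6. Around C3 the computed structure has a bond order of 1.47 for C3-C5 and a bond order of 1.48 for C2-C3. Around C9 it has a bond order of 1.36 for C6-C9 and a bond order of 1.48 for C9-C7.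

How far has each bond come? C2-C7 has made 37% of its change in bond order. C5-C6 has made 62% of its change in bond order. At the transition state, C5-C6 is further along than C2-C7. By this measure, bond breaking and bond making are less balanced than the forecaster expected. The two forming and breaking bonds have made 49% of their change in bond order on average at the transition state. The same structure has a synchronicity of 0.75 at the transition state. The blind forecast that the transition state would be central holds: this is a central transition state.

What do the atoms of the breaking bond carry? The reactant has a charge of -0.23 e on C5 at the reactant end of the path and a charge of -0.10 e on C6. The transition state has a charge of -0.26 e on C5 at the transition state and a charge of -0.12 e on C6. And the atoms of the forming bond? The reactant has a charge of -0.29 e on C2 at the reactant end of the path and a charge of -0.27 e on C7. The transition state has a charge of -0.26 e on C2 at the transition state and a charge of -0.26 e on C7.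

What is left is the energy. Unless something else is named, an energy here is an electronic energy at ωB97M-V/def2-TZVP on geometries from B3LYP-D3(BJ)/def2-SVP in the gas phase, and a barrier is counted from the minimum at the reactant end of the path. The path has a single stage. Comparing the two ends, the calculation has a -2.0 kcal/mol reaction energy in electronic energy between the minima at the two ends of the path at ωB97M-V/def2-TZVP//B3LYP-D3(BJ)/def2-SVP in the gas phase.

Does a continuum medium move the climb? Going from the gas phase to the SMD (solvation model based on density) continuum model of acetonitrile at B3LYP-D3(BJ)/def2-SVP, in electronic energy, moves the barrier, counted from the reactant at its lowest located minimum, by 0.4 kcal/mol, which counts as about the same. Going from the gas phase to the SMD (solvation model based on density) continuum model of toluene at B3LYP-D3(BJ)/def2-SVP, in electronic energy, moves the barrier, counted from the reactant at its lowest located minimum, by 0.5 kcal/mol, which counts as about the same.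

How high is the climb, then, from one method to the next? On the geometries optimised at B3LYP-D3(BJ)/def2-SVP, the saddle point's and those of the minima on both sides, the barrier in electronic energy above the minimum at the reactant end of the path in the gas phase comes to 36.1 kcal/mol at B3LYP-D3(BJ)/def2-SVP, 44.6 kcal/mol at ωB97X-D/6-311+G(d,p), 45.5 kcal/mol at ωB97X-D/def2-SVP, 44.7 kcal/mol at ωB97X-D/def2-TZVP and 44.8 kcal/mol at ωB97M-V/def2-TZVP. The blind forecast of 37.0 kcal/mol for the barrier in electronic energy above the minimum at the reactant end of the path at ωB97M-V/def2-TZVP//B3LYP-D3(BJ)/def2-SVP in the gas phase was 7.8 kcal/mol too low.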